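The groups on and next to the reacting atoms can be read off the labelled reaction `C[C:5](/[CH:3]=[C:7](/c1c(F)c(F)c(F)c(F)c1F)[CH:2]=[CH2:4])=[C:8]=O>>C[C:5]1=[CH:3][C:7](c2c(F)c(F)c(F)c(F)c2F)=[CH:2][CH2:4][C:8]1=O`. As drawn, from left to right, this step is a six-electron ring closure of a dienylketene to a cyclohexa-2,4-dienone. On the left, C8 carries no hydrogen and is doubly bonded both to oxygen and to C5, and these three atoms make up the ketene unit. C5 bears a methyl group and is singly bonded to C3. C3 carries one hydrogen and is doubly bonded to C7, the carbon that bears the pentafluorophenyl group. A single bond joins C7 to C2, which carries one hydrogen and is doubly bonded to C4, a methylene end with two hydrogens. The carbon chain of the reactant is six atoms long, with the ketene carbon C8 at one terminus and C4 at the other. On the right stands a six-membered cyclic ketone. Its new bond is C8-C4, which closes the ring between the two ends of the chain. No bond breaks as drawn. C8-C5 drops to a single bond, C3-C7 drops to a single bond, and C2-C4 drops to a single bond. C5-C3 rises to a double bond, and C7-C2 rises to a double bond. In the ring, the carbonyl carbon C8 has the methyl-bearing C5 on one side and C4, now a ring methylene, on the other. Electronic energies in the gas phase are used throughout; each reaction energy is taken between the minima at the two ends of the path; only the level of the energy changes: the geometries are those of B3LYP-D3(BJ)/def2-SVP. From M06-2X/def2-TZVP to ωB97M-V/def2-TZVP this step's reaction energy goes from -32.0 kcal/mol to -34.0 kcal/mol: the reaction energy shifts by -2.0 kcal/mol. Within the class, over 67 counted steps, the shift has its median at -2.0 kcal/mol; -2.4 kcal/mol to -1.8 kcal/mol holds eight of ten; this step is among those counted and lies inside that span. On a further step of the class, take 2.0 kcal/mol off its reaction energy at M06-2X/def2-TZVP to estimate the one at ωB97M-V/def2-TZVP, allowing 0.4 kcal/mol, that span's farthest reach from its median; that margin is on the change of level alone. On this step -32.0 kcal/mol less 2.0 kcal/mol gives -34.0 kcal/mol, which is the value computed at ωB97M-V/def2-TZVP to the tenth.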